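The forecaster's first thought on seeing `[H]/N=C/[NH:4][CH:3]=O>>[H][H].[H]/N=C/[N:4]=[C:3]=O` was that one molecule would shed dihydrogen through a four-center arrangement. In the reactant, N4 carries H4 and is bonded to C3, and C3 carries H3 and a doubly bonded oxygen. N4 is also bonded to the carbon of a nitrogen-carbon double bond. H4-H3 forms as a new bond, C3-H3 and N4-H4 break, and N4-C3 rises to a double bond. The step thus ends in dihydrogen and a chain in which N4, C3 and the oxygen are joined by two double bonds.

The forecaster reasoned that a loss from adjacent atoms would be costly, since two strong bonds would have to break with poor orbital overlap. It reasoned that the departing hydrogens would carry opposite partial charges, one proton-like and the other hydride-like. The forecaster pictured the bond between them forming from unlike atoms that would become alike only very late. The forecaster thought the hydrogen on C3 would be the harder of the two to remove. The hydrogen on N4 was expected to be acidic, and the group next to N4 should make that atom a little more willing to give it up. The forecaster judged this help to be modest. It expected C3-H3 to be stretched a long way at the saddle point, and N4-H4 should stretch proportionally less but still substantially. The forecaster judged the product side to be uphill, so the transition state should be late. The forecaster concluded that the four-center arrangement, the charge mismatch and the modest help should together set the height of the barrier.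

Now the saddle point itself. At this point H4, H3, C3 and N4 form a ring of four atoms. The calculation locates a transition state with a single imaginary frequency of 1933i cm-1, and the path has a single stage.

The bond from carbon to the departing hydrogen starts out with C3-H3 measuring 1.12 Å at the reactant end of the path. The optimised structure then stands at C3-H3 measuring 1.49 Å at the transition state, and the forecast of 1.55 Å for C3-H3 came out 0.06 Å too long, which counts as a hit.

On the nitrogen side, the computed bond begins with N4-H4 measuring 1.02 Å at the reactant end of the path. The saddle-point geometry has N4-H4 measuring 1.40 Å at the transition state. The forecast of 1.33 Å for N4-H4 came out 0.07 Å too short, which counts as a hit.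

The bond between the two hydrogens comes in with H4-H3 measuring 1.00 Å, next to H4-H3 measuring 0.76 Å at the product end of the path. In the vibration that carries the atoms across, H4-H3 makes up 44% of the stretching of the three forming and breaking bonds in the imaginary mode, N4-H4 makes up 40% of the stretching of the three forming and breaking bonds in the imaginary mode, and C3-H3 makes up 16% of the stretching of the three forming and breaking bonds in the imaginary mode.

To follow how far each bond has come, note that the bond orders are of Wiberg's kind, in the IAO basis and the charges are IAO charges, at B3LYP-D3(BJ)/def2-SVP. The saddle point has C3-H3 with a bond order of 0.38 at the transition state, N4-H4 with a bond order of 0.32 and H4-H3 with a bond order of 0.35. The link between the two heavy atoms of the ring stands as N4-C3 with a bond order of 1.46. C3 begins with a charge of 0.31 e on C3 at the reactant end of the path and comes to a charge of 0.46 e on C3 at the transition state. N4 begins with a charge of -0.30 e on N4 at the reactant end of the path and comes to a charge of -0.38 e on N4 at the transition state.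

Counted as progress, C3-H3 has covered 58% of the way to its product bond order, and N4-H4 has covered 64% of the way to its product bond order. By this measure and by the lengths, the guess that N4-H4 would stretch proportionally less than C3-H3 does not hold. For the bond being made, H4-H3 has covered 35% of the way to its product bond order. Set side by side, at the transition state, C3-H3 is further along than H4-H3, and at the transition state, H4-H3 is less advanced than N4-H4. Along the route, along the path N4-H4 and C3-H3 change together. Over the whole ring, the three forming and breaking bonds have made 52% of their change in bond order on average at the transition state. The blind forecast that the transition state would be late does not hold: the transition state is central.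

Last comes the energy of the step. Energies are given in electronic energy at ωB97M-V/def2-TZVP//B3LYP-D3(BJ)/def2-SVP in the gas phase, unless something else is named, and a barrier is counted from the minimum at the reactant end of the path. The step as a whole carries a reaction energy in electronic energy between the minima at the two ends of the path at ωB97M-V/def2-TZVP//B3LYP-D3(BJ)/def2-SVP in the gas phase that comes to 31.2 kcal/mol. One estimate of the climb is a barrier of 86.7 kcal/mol in electronic energy above the minimum at the reactant end of the path at B3LYP-D3(BJ)/def2-SVP in the gas phase. A second estimate is a barrier of 90.6 kcal/mol in electronic energy above the minimum at the reactant end of the path at M06-2X/def2-TZVP//B3LYP-D3(BJ)/def2-SVP in the gas phase. The reference figure is a barrier of 89.0 kcal/mol in electronic energy above the minimum at the reactant end of the path at ωB97M-V/def2-TZVP//B3LYP-D3(BJ)/def2-SVP in the gas phase, and the blind forecast of 79.0 kcal/mol for the barrier in electronic energy above the minimum at the reactant end of the path at ωB97M-V/def2-TZVP//B3LYP-D3(BJ)/def2-SVP in the gas phase came out 10.0 kcal/mol too low.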